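What the forecaster could see was the drawn structures, the bonds that change, the level and the medium; every number of the calculation stayed hidden from it. The reaction as drawn is `C[C:1](C)=[CH:5]N.N=[C:2]=[O:7]>>[H]/N=[C:2]1/[O:7][C:1](C)(C)[C@H:5]1N`. Partner A is `C[C:1](C)=[CH:5]N`, which bears C1 and C5, and partner B is `N=[C:2]=[O:7]`, which bears C2 and O7. Read it the way you would read any scheme on a whiteboard. C1 carries two methyl groups and is doubly bonded to C5, and C5 carries the amino group. In partner B, C2 sits between the nitrogen and O7, with a double bond to each. Two bonds form, C5-C2 and C1-O7. C1-C5 drops to a single bond, and C2-O7 drops to a single bond as well. The product is a ring of four atoms: C1, O7, C2 and C5. The two methyl groups stay on C1, the amino group stays on C5, and C2 keeps a double bond to nitrogen outside the ring.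

The forecaster reasoned that the two new bonds would not form in step, because the demands of the two partners should be very unequal. It mistakenly expected the amino group to push electron density onto C5, which would make C5 the nucleophilic end; in an enamine the nucleophilic end is the far carbon, here C1. It reasoned that C2, placed between two heteroatoms, should be strongly electrophilic. The forecaster pictured C5-C2 forming as the main event, with O7 then swinging onto C1 to close the ring. At the transition state, C5-C2 should be appreciably formed and the C1-O7 contact should still be long. The forecaster expected the four-membered ring and the new carbon-oxygen bond to push the barrier up. It reasoned that the push and pull between the partners should hold the barrier under that of an unactivated cycloaddition. The forecaster expected one bond to be well formed and the other hardly begun, and it judged that the transition state would be central overall.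

Now the calculation. It locates a saddle point with a single imaginary frequency of 768i cm-1. The frontier orbitals of the separated partners come next: the gap from the HOMO of partner B to the LUMO of partner A at B3LYP-D3(BJ)/def2-SVP, 9.6 eV, is larger than the gap from the HOMO of partner A to the LUMO of partner B at B3LYP-D3(BJ)/def2-SVP, 5.3 eV.

On to the price of the step. The level is ωB97M-V/def2-TZVP//B3LYP-D3(BJ)/def2-SVP in the gas phase and the energies are given in electronic energy, unless something else is named; a barrier is counted from the separated molecules. How much does it cost to bend the two molecules into shape, and how much comes back when they meet? The 20.4 kcal/mol of electronic energy to distort partner A, the 32.6 kcal/mol of electronic energy to distort partner B and the electronic interaction energy of -7.8 kcal/mol between them add up to the barrier of 45.2 kcal/mol in electronic energy above the separated molecules at B3LYP-D3(BJ)/def2-SVP in the gas phase. Split between the two molecules, the electronic distortion energy of partner A at B3LYP-D3(BJ)/def2-SVP in the gas phase, 20.4 kcal/mol, is smaller than that of partner B, 32.6 kcal/mol. The reference figure for this step is a 47.2 kcal/mol barrier in electronic energy above the separated molecules at ωB97M-V/def2-TZVP//B3LYP-D3(BJ)/def2-SVP in the gas phase. The blind forecast of 17.0 kcal/mol for the barrier in electronic energy above the separated molecules at ωB97M-V/def2-TZVP//B3LYP-D3(BJ)/def2-SVP in the gas phase came out 30.2 kcal/mol too low.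

How close are the atoms at the top of the climb? The optimised structure has a C5-C2 distance of 1.75 Å at the transition state. The forecast of 2.05 Å for C5-C2 came out 0.30 Å too long. The second contact is a C1-O7 distance of 2.23 Å. The forecast of 2.45 Å for C1-O7 came out 0.22 Å too long. For scale, the product end of the path has a C5-C2 distance of 1.53 Å at the product end of the path and a C1-O7 distance of 1.48 Å.

Distances are one way to look at a bond, and electron counts are another. By bond order is meant the Wiberg bond order in the IAO basis, by charge the IAO charge, at B3LYP-D3(BJ)/def2-SVP. At the saddle point the new bonds stand as C5-C2 with a bond order of 0.61 at the transition state and C1-O7 with a bond order of 0.15. The two old bonds stand as C1-C5 with a bond order of 1.16 and C2-O7 with a bond order of 1.48. Next, the atoms in motion: C5-C2 makes up 65% of the stretching of the two forming bonds in the imaginary mode, and C1-O7 makes up 35% of the stretching of the two forming bonds in the imaginary mode. As for the sequence, along the path the bonds change in one stage, and along the path C5-C2 changes before C1-O7.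

Charge moves along with the bonds. Between the two molecules, partner A has given up 0.40 e of charge at the transition state, and partner B has taken up 0.40 e of charge at the transition state. On the oxygen, the path runs from a charge of -0.38 e on O7 at the reactant end of the path to a charge of -0.54 e on O7 at the transition state. On the carbon bearing the methyl groups, it runs from a charge of -0.02 e on C1 at the reactant end of the path to a charge of 0.28 e on C1 at the transition state.

How far have the new bonds come at the top? C5-C2 has covered 66% of the way to its product bond order, and C1-O7 has covered 17% of the way to its product bond order. Across the pair, the two forming bonds have made 41% of their change in bond order on average. The blind forecast that the transition state would be central holds: the saddle point is central.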